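Read off the drawing: an ester group on one reacting carbon, an ethylthio group on the ring carbon next to the other: `CCS[C@@H]1C[C@:2]2(C(=O)OC)[CH:5]=[CH:8][C@H:4]1[O:9][C:7]2=O>>CCS[C@@H]1C[C:2](C(=O)OC)=[CH:5][CH:8]=[CH:4]1.O=[C:7]=[O:9]`. As drawn, from left to right, this step is a retro-Diels-Alder loss of carbon dioxide from the bicyclic adduct of a 2-pyrone and an alkene.

Left side, one molecule. C2 is a bridgehead and carries the methyl ester group; its other partners are C5, C7 and a ring methylene. C4 is the other bridgehead and carries one hydrogen; its other partners are C8, O9 and the ring carbon bearing the ethylthio group. Three bridges of two atoms each join C2 and C4: the double bond between C5 and C8, the cyclic ester unit of C7 and O9, and the methylene with the sulfur-bearing carbon. C7 also has a doubly bonded oxygen.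

Right side, two molecules. `O=[C:7]=[O:9]` is carbon dioxide, built from C7, O9 and the doubly bonded oxygen of C7. The other product, `CCS[C@H]1C=CC=C(C(=O)OC)C1`, is a cyclohexadiene: one six-membered carbon ring with the ester group and the ethylthio group as its substituents.

Two bonds break, C2-C7 and C4-O9, and no bond appears between atoms that were apart on the left. Between atoms already joined, C2-C5 rises to a double bond, C8-C4 rises to a double bond, O9-C7 rises to a double bond, and C5-C8 drops to a single bond. The ester group now stands on C2, one end of the diene. C4 is the other end, with its hydrogen, next to the sulfur-bearing carbon.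

The geometries come from B3LYP-D3(BJ)/def2-SVP and stay the same at both levels; a reaction energy is the difference between the separate, relaxed molecules of the two sides; all energies are electronic energies in the gas phase. At B3LYP/def2-SVP this step's reaction energy is -17.0 kcal/mol; at B3LYP-D3(BJ)/def2-SVP it is -12.5 kcal/mol; the shift is +4.5 kcal/mol. Within the class, over 384 counted steps, the shift has a median of +6.2 kcal/mol, eight of ten from +5.5 kcal/mol to +7.2 kcal/mol; this step is among those counted and lies under that span. For a further step of this class, its reaction energy at B3LYP/def2-SVP plus 6.2 kcal/mol stands for the one at B3LYP-D3(BJ)/def2-SVP, allowing 1.0 kcal/mol (how far that span reaches from its median); that margin is on the change of level alone. For this step the rule yields -17.0 kcal/mol plus 6.2 kcal/mol, that is -10.8 kcal/mol; the calculation at B3LYP-D3(BJ)/def2-SVP has -12.5 kcal/mol; the difference, 1.7 kcal/mol, is outside the margin.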